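`Cl[C:4]([CH:7]=[CH2:2])=[CH2:1].O=C/[CH:9]=[CH:3]/Cl`

Let us start with the bonds. C2-C3 forms and C1-C9 forms, and these are the two new bonds between the partners. Inside the diene `[CH2:2]=[CH:7][C:4](=[CH2:1])Cl`, C2-C7 drops to a single bond, C4-C1 drops to a single bond, and C7-C4 rises to a double bond. In the other molecule, `O=C/[CH:9]=[CH:3]/Cl`, C3-C9 drops to a single bond. We write the whole thing once with its labels: `Cl[C:4]([CH:7]=[CH2:2])=[CH2:1].O=C/[CH:9]=[CH:3]/Cl>>O=C[C@H:9]1[CH2:1][C:4](Cl)=[CH:7][CH2:2][C@@H:3]1Cl`. C4 bears a chlorine, C3 bears the other chlorine, and C9 bears the aldehyde group. In the product `O=C[C@H]1CC(Cl)=CC[C@@H]1Cl` the labelled carbons make up a six-membered ring. At the saddle point the reacting atoms form a ring of six atoms, the diene is s-cis, and the approach is exo.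

Now we ask what we mean when we say "the barrier" of this step. How high is the saddle point, and above what? Which number do we get when we keep the geometries and change the level? We settle a convention and write it at the top of the board: energies are given in electronic energy at ωB97M-V/def2-TZVP//B3LYP-D3(BJ)/def2-SVP in the gas phase, unless something else is named, and a barrier is counted from the separated molecules.

With that convention, the calculation gives a 19.3 kcal/mol barrier in electronic energy above the separated molecules at ωB97M-V/def2-TZVP//B3LYP-D3(BJ)/def2-SVP in the gas phase.

Next, the starting point of the count. The two molecules can meet and form a complex on the way to the saddle point, and that complex is a zero of its own. Counted from there, the same saddle point stands at a 21.4 kcal/mol barrier in electronic energy above the complex of the two partners at ωB97M-V/def2-TZVP//B3LYP-D3(BJ)/def2-SVP in the gas phase. How far apart do the two zeros lie at the level of the geometries themselves? There, counted from the complex of the two partners the barrier in electronic energy at B3LYP-D3(BJ)/def2-SVP in the gas phase is 4.2 kcal/mol higher than counted from the separated molecules. One caution: in a basis of this size each partner borrows the other's basis functions once the two are close, which lowers the complex and the transition state by a few kcal/mol against the separated molecules (basis-set superposition).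

Then the level of theory. We hold the structures fixed and go along the row: the barrier in electronic energy above the separated molecules in the gas phase, always with the saddle point and the minima on both sides as optimised at B3LYP-D3(BJ)/def2-SVP, comes to 12.5 kcal/mol at B3LYP-D3(BJ)/def2-SVP, 11.5 kcal/mol at B3LYP-D3(BJ)/6-31G(d), 16.1 kcal/mol at M06-2X/6-311+G(d,p), 18.4 kcal/mol at ωB97X-D/6-311+G(d,p) and 19.3 kcal/mol at ωB97M-V/def2-TZVP. What does each change do against the geometry's own level? We take them one at a time. For the other small basis, going from B3LYP-D3(BJ)/def2-SVP to B3LYP-D3(BJ)/6-31G(d)//B3LYP-D3(BJ)/def2-SVP, in electronic energy in the gas phase, moves the barrier, counted from the separated molecules, by 1.0 kcal/mol, which counts as about the same. With the next functional, going from B3LYP-D3(BJ)/def2-SVP to M06-2X/6-311+G(d,p)//B3LYP-D3(BJ)/def2-SVP, in electronic energy in the gas phase, raises the barrier, counted from the separated molecules, by 3.7 kcal/mol. And for the remaining shift on our board, going from B3LYP-D3(BJ)/def2-SVP to ωB97X-D/6-311+G(d,p)//B3LYP-D3(BJ)/def2-SVP, in electronic energy in the gas phase, raises the barrier, counted from the separated molecules, by 6.0 kcal/mol.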